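Two small molecules meet here, the azide `CC[N:6]=[N+:2]=[N-:4]` and the alkene `[CH2:8]=[C:5](C)CC`, and the groups on their end atoms deserve a look. The azide is a chain of three nitrogens. N6 carries the ethyl group, N2 in the middle bears the formal positive charge, and N4 at the outer end bears the formal negative charge and has no substituent. The two ends of the alkene's double bond differ as well: C5 carries a methyl group and an ethyl group and has no hydrogen, whereas C8 is a methylene end with two hydrogens.

With labels on these atoms, the reaction as drawn is `CC[N:6]=[N+:2]=[N-:4].CC[C:5](C)=[CH2:8]>>CC[N:6]1[N:2]=[N:4][CH2:8][C@@:5]1(C)CC`. Two ways of pairing the ends of the chain with the ends of the alkene exist, and this step takes one of them. N6, the nitrogen with the ethyl group, joins C5, the carbon with the methyl and ethyl groups, and N4, the unsubstituted terminal nitrogen, joins C8, the methylene end. Nothing breaks off: every atom of the two molecules is found again in the product. The product holds a ring of five atoms, running N6, N2, N4, C8, C5 and back to N6. The ethyl group on N6 thus stands next to a quaternary carbon, C5, which bears N6, C8, the methyl group and the ethyl group. C8 is still a methylene group, now placed between N4 and C5. N2-N4 is drawn as a double bond on both sides of the arrow, and the product is drawn with no formal charge on any atom. The drawn structures name the bonds that change; the height of the pass between the two sides is left to the calculation.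

No structure was relaxed in a solvent: each number there rests on single points at the gas-phase geometries and is set against the gas phase; energies are electronic, at B3LYP-D3(BJ)/def2-SVP, the barrier counted from the complex of the two partners; 0.5 kcal/mol or less counts as about the same. For this step the calculation gives a barrier of 19.3 kcal/mol in the gas phase. In acetonitrile the conductor-like model raises the barrier by 0.2 kcal/mol and SMD lowers it by 0.1 kcal/mol: both count as about the same as in the gas phase. In toluene the conductor-like model raises the barrier by 0.2 kcal/mol and SMD lowers it by 0.3 kcal/mol: both count as about the same as in the gas phase. Between the two solvents in the conductor-like model the barrier differs by 0.0 kcal/mol, which counts as about the same. At the saddle point the reacting atoms N6, N2, N4, C8 and C5 form a ring of five atoms. The charges are IAO charges. The labelled atoms are the three azide nitrogens N6, N2 and N4 and the two alkene carbons C5 and C8; at them N6-C5 and N4-C8 form, and N6-N2 and C5-C8 each drop to a single bond. Signs aside, the labelled atoms bear 0.23 e less charge at the transition state than at the reactant end of the path. Take 100 steps computed alike whose labelled atoms bear over 0.10 e less charge, signs aside, at the transition state: acetonitrile in the conductor-like model lowers the barrier in 31 of them, leaves it about the same in 38 and raises it in 31; this step is among the 38 with about the same barrier; in SMD acetonitrile leaves this step's barrier about the same.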